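How far along its path does the saddle point lie when this ring gives up dinitrogen, and does this step stand with others of its kind?

Start with the groups, as they are drawn in `C[C@H:6]1[CH:2]=[C:8](Cl)[CH2:7][N:5]=[N:3]1>>C/[CH:6]=[CH:2]/[C:8](Cl)=[CH2:7].[N:5]#[N:3]`. A methyl group sits on C6, and C6 also carries one hydrogen and is a stereocentre as drawn. C6 has N3 on one side and C2 on the other. A chlorine atom sits on C8, the alkene carbon next to C7. C2, the other alkene carbon, carries one hydrogen. C7 is a methylene group, with two hydrogens and no other substituent. N3 and N5 carry nothing beyond their ring bonds. The two carbons attached to the nitrogens therefore differ as drawn: C6 bears the methyl group, and C7 bears only hydrogens and has the chlorine-bearing carbon as its neighbour.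

The step drawn here, read from left to right, is a retro-Diels-Alder loss of dinitrogen from a 3,6-dihydropyridazine to a diene.

Now follow the atoms. The reactant `C[C@H:6]1[CH:2]=[C:8](Cl)[CH2:7][N:5]=[N:3]1` is a ring of six atoms: N3, N5, C7, C8, C2 and C6. Two bonds break in this step, C6-N3 and C7-N5. Cutting both takes the two nitrogens out of the ring as one unit. N3 and N5 stay bonded to each other, and N5-N3 rises to a triple bond, which gives dinitrogen `[N:5]#[N:3]`. The four ring carbons left behind make a chain running C6, C2, C8, C7, and its bonds are rewritten: C6-C2 rises to a double bond, C8-C7 rises to a double bond, and C2-C8 drops to a single bond. That chain, with its methyl group still on C6 and its chlorine still on C8, is the diene `[CH2:7]=[C:8](Cl)/[CH:2]=[CH:6]/C`. No two atoms that were apart in the reactant become bonded. The question for this step is how far C6-N3 and C7-N5 have come at the saddle point, and where that places the step among others of its class.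

Energies are electronic, at B3LYP-D3(BJ)/def2-SVP in the gas phase, counted from the minimum at the reactant end of the path; how far a bond has come means the share made of its change in Wiberg bond order between the path's two ends. This step's barrier is 8.8 kcal/mol and its reaction energy -32.7 kcal/mol. The saddle point in numbers: C6-N3 1.84 Å (bond order 0.57) and C7-N5 1.81 Å (bond order 0.61). The 274 steps of its class, computed alike, have a median of 38% for how far the two breaking bonds have come at the saddle point, and eight of ten lie between 35% and 41%; here it is 38% on the mean: this step lies inside that span. These steps split at their median reaction energy, -31.5 kcal/mol: the more downhill half has its saddle points at a median of 38%, the other half at 39%: within a point of each other: in this class the two halves do not part; this step is of the more downhill half. Three classes computed alike, in the order of their median reaction energies, each with that median and with the median of how far the bonds have come at its saddle points: this step's own class, 274 steps: -31.5 kcal/mol, 38%; 68 steps of the kind a [2+2] cycloaddition of two ketenes to a cyclobutane-1,3-dione: -27.8 kcal/mol, 39%; 34 steps of the kind a Nazarov cyclisation: -2.8 kcal/mol, 45%. A next step of this step's class has 3 points to allow for around the class's median: eight of ten or more of its steps keep within that.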